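Groups on and next to the reacting atoms come straight from the drawing: `C[C:1]1=[CH:9][CH2:12][CH2:6][CH:13]=[C:10]1C=O.O=C1OC(=O)[CH:8]=[CH:2]1>>C[c:1]1[cH:9][cH:12][cH:6][cH:13][c:10]1C=O.O=C1OC(=O)[CH2:8][CH2:2]1`. The step drawn here, read from left to right, is a transfer of two hydrogens from a dihydroarene to an alkene, drawn as one step. The dihydroarene is a six-membered carbon ring. C12 and C6 are its two saturated ring atoms, bonded to each other, and each is a methylene carbon: C12 bears H12 and a second hydrogen, C6 bears H6 and a second hydrogen. Next to C12 stands C9, next to C6 stands C13, and each of these carries one hydrogen. C1-C9 and C13-C10 are the drawn ring double bonds. C1 bears a methyl group, C10 bears a formyl group, and C1 and C10 are ring neighbours. The alkene is a five-membered cyclic anhydride. C2 and C8 are its two alkene carbons; each carries one hydrogen and is attached to a carbonyl carbon, and the two carbonyl carbons share the ring oxygen. In the step as drawn, H12-C12 breaks and H12-C2 forms, while C6-H6 breaks and H6-C8 forms. C2-C8 drops to a single bond. C12-C6, C12-C9 and C6-C13 gain double-bond character. New in `C[c:1]1[cH:9][cH:12][cH:6][cH:13][c:10]1C=O` is the benzene ring, with one hydrogen each on C12 and C6; new in `O=C1[CH2:2][CH2:8]C(=O)O1` is the saturated anhydride ring, with two hydrogens each on C2 and C8. Both barriers count from the separated molecules, at B3LYP-D3(BJ)/def2-SVP in the gas phase, with geometries and harmonic frequencies of that level; in this class two molecules meet at the saddle point. No vibration is ever at rest; what all of them keep at absolute zero is the zero-point energy, and its change enters the barrier. This step's barrier: 17.2 kcal/mol in electronic energy, 13.5 kcal/mol with zero-point energy; the correction is -3.7 kcal/mol. 50 steps of the class are counted: their median correction is -3.1 kcal/mol, and four of five run from -3.6 kcal/mol to -2.4 kcal/mol; this step's correction lies under that range. Once 3.1 kcal/mol was taken off, the electronic barrier came within the margin, 0.7 kcal/mol, of the barrier with zero-point energy in at least four of five counted steps; estimate a further step likewise. Applied here the rule yields 14.1 kcal/mol, the calculation 13.5 kcal/mol; that leaves 0.6 kcal/mol, which is inside the margin; the margin is the greater distance from the median to an end of the range, so a step past the end nearer the median may still fall inside it. With the geometries unchanged, a better level, ωB97M-V/def2-TZVP, gives this step an electronic barrier of 29.0 kcal/mol.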